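The forecaster thought at once of a shift of one carbon between two neighbouring atoms. The reaction is `[H]/N=[C-:1]/[N+:4](=[N:5]\C)[C:8](/C)=N/[H]>>[H]/N=[C:1](\[C:8](C)=N\[H])/[N:4]=[N:5]\C`. In the reactant `[H]/N=[C-:1]/[N+:4](=[N:5]\C)[C:8](/C)=N/[H]`, C1 is drawn with a negative formal charge and N4 next to it with a positive one. C8, which carries a methyl group and an imine nitrogen, is bonded to N4. In the product `[H]/N=[C:8](C)/[C:1](/[N:4]=[N:5]\C)=N\[H]` no formal charges remain, and C8 is bonded to C1. Two bonds change as drawn: C1-C8 forms and C8-N4 breaks. C1, N4 and C8 make up a ring of three atoms at the transition state.

The forecaster reasoned that the loss of the two formal charges would drive the step, and it expected a strong release of energy. The forecaster argued that the imine double bond on C8 should make this carbon ready to take up the electron pair coming from C1. It reasoned that N4 would be a good internal leaving group, supposing mistakenly that its pair could settle into a plain azo double bond as the old bond stretched; N4-N5 is already drawn double in the reactant, and the pair becomes a lone pair on N4. The forecaster mistakenly took the pair that gives C1 its negative charge to be spread onto its imine nitrogen, and so thought that gathering that pair toward C8 would cost something; in fact the pair sits on C1 in an in-plane orbital, orthogonal to the π bond of that imine. From these considerations the forecaster expected a barrier on the low side. The forecaster also expected an early transition state, in which the new carbon-carbon bond would still be long and the old carbon-nitrogen bond would be stretched only moderately.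

The geometry of the saddle point comes before the energies. For the bond that is made, the calculation gives a C1-C8 distance of 1.98 Å at the transition state, to be set beside a C1-C8 distance of 1.52 Å at the product end of the path. On this length, the blind forecast of 2.05 Å for C1-C8 at the transition state is 0.07 Å longer than the calculated value and counts as a hit. For the bond that is given up, the calculation starts from a C8-N4 distance of 1.46 Å at the reactant end of the path and arrives at a C8-N4 distance of 1.79 Å at the transition state. On this second length, the forecast of 1.65 Å for C8-N4 is 0.14 Å shorter than the calculated value and counts as a hit.

Distances alone leave open where on the path the saddle point stands, and bond orders speak to that question. In what comes next, bond orders are Wiberg bond orders in the IAO basis and charges are IAO charges, at B3LYP-D3(BJ)/def2-SVP. The calculation finds C1-C8 with a bond order of 0.34 at the transition state and C8-N4 with a bond order of 0.48. Stated as progress, C1-C8 has covered 35% of the way to its product bond order, and C8-N4 has covered 49% of the way to its product bond order. The third bond of the reacting set, which the drawn structures show as double on both sides, appears in the calculation as N4-N5 with a bond order of 1.51. As a summary of the two bonds that form and break, on average the two forming and breaking bonds stand at 42% of their change in bond order. The calculation also gives a synchronicity of 0.83 at the transition state, and the path has a single stage. On the position of the saddle point, the blind forecast that the transition state would be early does not hold: this is a central transition state.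

The energies remain. As a convention for them, the level is M06-2X/def2-TZVP//B3LYP-D3(BJ)/def2-SVP in the gas phase and the energies are given in electronic energy, unless something else is named; a barrier is counted from the minimum at the reactant end of the path. For the step as a whole the calculation gives a reaction energy in electronic energy between the minima at the two ends of the path at M06-2X/def2-TZVP//B3LYP-D3(BJ)/def2-SVP in the gas phase that comes to -37.4 kcal/mol. The height of the saddle point is available from three functionals on one and the same geometry. One of them gives a barrier of 29.9 kcal/mol in electronic energy above the minimum at the reactant end of the path at B3LYP-D3(BJ)/def2-SVP in the gas phase. A second gives a barrier of 29.1 kcal/mol in electronic energy above the minimum at the reactant end of the path at ωB97M-V/def2-TZVP//B3LYP-D3(BJ)/def2-SVP in the gas phase. The third gives a barrier of 28.3 kcal/mol in electronic energy above the minimum at the reactant end of the path at M06-2X/def2-TZVP//B3LYP-D3(BJ)/def2-SVP in the gas phase. On this height, the blind forecast of 18.0 kcal/mol for the barrier in electronic energy above the minimum at the reactant end of the path at M06-2X/def2-TZVP//B3LYP-D3(BJ)/def2-SVP in the gas phase lies 10.3 kcal/mol under the calculated value.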